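In `C/[C:7](=[N:3]\O)[O:6][CH2:4]C>>C[C:7]([N:3](O)[CH2:4]C)=[O:6]`, C4-N3 forms and C4-O6 breaks. The bonds that change in this step: a carbon-nitrogen bond forms, a carbon-oxygen bond breaks, a carbon-oxygen single bond becomes a double bond and a carbon-nitrogen double bond becomes a single bond; the members of its class, steps that start from one molecule, drawn from two public data sets and recomputed here, share this pattern. The sorting looks at the changing bonds and at which of them share an atom, at nothing beyond in the molecule; the members hold up to 9 non-hydrogen atoms. The reactant is an open-chain imidate ester. The carbon C7 bears a methyl group, a single bond to O6 and a double bond to N3. O6 carries an ethyl group through its methylene carbon C4, and N3 bears a hydroxyl group. O6 and N3 are both bonded to C7, and C4 stands on O6 alone of the two. The ethyl group passes from O6 to N3 in this step, with C4 as its attached end. C7-O6 rises to a double bond and C7-N3 drops to a single bond. At the saddle point the reacting atoms C4, N3, C7 and O6 form a ring of four atoms. The product is an open-chain hydroxamic acid: O6 is the carbonyl oxygen on C7, and N3 bears the ethyl group through C4, beside its hydroxyl group. Electronic energies in the gas phase, barriers from the minimum at the reactant end of the path; both levels on geometries from B3LYP-D3(BJ)/def2-SVP. Between B3LYP-D3(BJ)/def2-SVP and ωB97M-V/def2-TZVP this step's barrier moves by +3.9 kcal/mol: from 54.0 kcal/mol to 57.9 kcal/mol. In its class, 50 steps computed alike, the same change comes to +1.5 kcal/mol in the median and to between +0.1 kcal/mol and +4.7 kcal/mol in eight of ten: this step lies inside that span. Here the allowance outweighs the class's median move, +1.5 kcal/mol; the barrier at ωB97M-V/def2-TZVP of a next step computed alike is estimated by its barrier at B3LYP-D3(BJ)/def2-SVP with the class's median added, give or take 3.2 kcal/mol: in the class itself that held for eight of ten or more of the steps. With nothing added this step's barriers at B3LYP-D3(BJ)/def2-SVP and at ωB97M-V/def2-TZVP lie 3.9 kcal/mol apart; with the median added the sum reads 55.5 kcal/mol and misses by 2.4 kcal/mol: within the allowance. This step is itself among the 50 steps counted.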